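The forecaster's first thought on seeing `C/[CH:9]=[CH:3]\Br.Fc1cc(F)cc([C:8](=[O:1])[O:10][OH:4])c1>>C[C@@H:9]1[C@H:3](Br)[O:4]1.Fc1cc(F)cc([C:8]([OH:1])=[O:10])c1` was that the bromine on C3 should make the double bond a poorer partner for an electrophilic oxygen. As drawn, from left to right, this step is an epoxidation of an alkene by a peracid (the Prilezhaev reaction). Partner A is `C/[CH:9]=[CH:3]\Br`, which bears C3 and C9, and partner B is `[O:1]=[C:8]([O:10][OH:4])c1cc(F)cc(F)c1`, which bears O1, O4, H4, C8 and O10. The drawing fixes which bonds change: C9-O4 and C3-O4 form, so that O4 ends up bonded to both alkene carbons, while O4-O10 and O4-H4 break and H4-O1 forms. C9-C3 drops to a single bond, O10-C8 rises to a double bond and C8-O1 drops to a single bond. C3 bears the bromine and C9 the methyl group; the two fluorines stand on the ring attached to C8.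

The forecaster expected the methyl group on C9 to make up part of the loss caused by the bromine through donation. The net effect should still be a slower step than for propene. On partner B, the two ring fluorines should draw density from the carbonyl group and make O4 more electrophilic, which should lower the barrier somewhat. From these opposing effects the forecaster inferred a value for the barrier above the complex of the two partners. For the geometry, the forecaster reasoned that oxygen transfer would be the rate-determining event, so O4-O10 should be stretched well beyond its equilibrium length at the transition state. The proton shift was thought to trail, and H4 should stay essentially attached to O4 with O4-H4 slightly elongated. The forecaster concluded that a partly broken peroxide bond and partly formed carbon-oxygen bonds would make the transition state central.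

The calculation now takes over. Here the level is ωB97X-D/def2-TZVP//B3LYP-D3(BJ)/def2-SVP in the gas phase, energies are told in electronic energy and a barrier is measured from the complex of the two partners, save where something else is named. The path runs in one stage, over a saddle point with a single imaginary frequency of 452i cm-1. The climb to that saddle point comes out as a barrier of 27.8 kcal/mol above the complex of the two partners, in electronic energy at ωB97X-D/def2-TZVP//B3LYP-D3(BJ)/def2-SVP in the gas phase. The blind forecast of 16.0 kcal/mol for the barrier in electronic energy above the complex of the two partners at ωB97X-D/def2-TZVP//B3LYP-D3(BJ)/def2-SVP in the gas phase lies 11.8 kcal/mol under the calculated value. The whole step carries a -57.5 kcal/mol reaction energy between the minima at the two ends of the path, in electronic energy at ωB97X-D/def2-TZVP//B3LYP-D3(BJ)/def2-SVP in the gas phase.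

The geometry of the peroxide unit comes next. The path starts with an O4-O10 distance of 1.42 Å at the reactant end of the path, and next comes an O4-O10 distance of 1.85 Å at the transition state. The forecast of 1.87 Å for O4-O10 is 0.02 Å longer than the calculated value and counts as a hit. On the side of the proton, the path starts with an O4-H4 distance of 0.99 Å at the reactant end of the path, and next comes an O4-H4 distance of 1.01 Å at the transition state. As for this bond, the forecast of 1.02 Å for O4-H4 is 0.01 Å longer than the calculated value and counts as a hit. At the receiving oxygen, O4-H4 at the transition state, 1.01 Å, is shorter than H4-O1, 1.63 Å. The two alkene carbons are the remaining contacts. C3-O4 at the transition state, 2.22 Å, is longer than C9-O4, 1.94 Å. These two bonds end at a C9-O4 distance of 1.46 Å at the product end of the path and a C3-O4 distance of 1.40 Å.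

Turning to the electrons, across the two partners the gap from the HOMO of partner A to the LUMO of partner B at B3LYP-D3(BJ)/def2-SVP, 4.4 eV, is smaller than the gap from the HOMO of partner B to the LUMO of partner A at B3LYP-D3(BJ)/def2-SVP, 7.5 eV. Charges are IAO charges and bond orders are Wiberg bond orders in the IAO basis, at B3LYP-D3(BJ)/def2-SVP. Partner A has given up 0.34 e of charge at the transition state, and partner B has taken up 0.34 e of charge at the transition state. Among the reacting bonds, the bond order of O4-O10 at the transition state, 0.50, is smaller than that of O4-H4, 0.71, and the bond order of C9-O4 at the transition state, 0.37, is larger than that of C3-O4, 0.25. Around the rest of the framework, the optimised structure has an O10-C8 bond order of 1.31 at the transition state, a C8-O1 bond order of 1.56 and a C9-C3 bond order of 1.47. The motion across the saddle point is shared out as well: C9-O4 makes up 40% of the stretching of the several forming and breaking bonds in the imaginary mode, and O4-O10 makes up 32% of the stretching of the several forming and breaking bonds in the imaginary mode.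

How far has each bond come? O4-O10 has made 49% of its change in bond order at the transition state, C9-O4 has made 41% of its change in bond order, and C3-O4 has made 26% of its change in bond order. For the proton, H4-O1 has made 13% of its change in bond order, and O4-H4 has made 9% of its change in bond order. The several forming and breaking bonds have made 28% of their change in bond order on average. The blind forecast that the transition state would be central does not hold: the transition state is early.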